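`C[N:2]=[N+:8]=[N-:5].COCC[C:1]#[CH:3]>>COCC[c:1]1[n:2](C)[n:8][n:5][cH:3]1`

`C=CC[N:2]=[N+:8]=[N-:5].COCC[C:1]#[CH:3]>>C=CC[n:2]1[n:8][n:5][cH:3][c:1]1CCOC`

Read from left to right, both reactions drawn here are of one class: each is a 1,3-dipolar cycloaddition of an azide to an alkyne.

Same in both: the alkyne partner, a four-carbon chain with the triple bond at one end and a methoxy group at the other. C3 is the terminal alkyne carbon and carries a hydrogen; C1 is the internal one and carries the two-carbon chain ending in that methoxy group. The azide unit is shared too: three nitrogens in a row, N2, N8 and N5, drawn with a formal plus on N8 and a formal minus on N5.

Two bonds form, the same two in the methyl member and the allyl member: N2-C1 and N5-C3. No bond is drawn as breaking; N2-N8, N8-N5 and C1-C3 all stay as ring bonds.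

The one change is the group on N2, an atom that gains a bond: a methyl group in the methyl member, an allyl group in the allyl member. The allyl group is joined to N2 through its methylene carbon, and its carbon-carbon double bond begins at the second carbon out from N2. That double bond is drawn intact in the product.

Each product has a five-membered ring of N2, N8, N5, C3 and C1, drawn with no formal charges. The methyl or allyl group stays on N2, the methoxy-ending chain stays on the neighbouring C1, and C3 keeps its hydrogen.

No lower barrier is named where the two lie within 1.0 kcal/mol; one set of geometries, from B3LYP-D3(BJ)/def2-SVP, serves both levels; every barrier below is an electronic energy in the gas phase; the two barriers have one kind of zero: the separated molecules.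

At M06-2X/def2-TZVP, the methyl member has a barrier of 24.7 kcal/mol and the allyl member one of 22.1 kcal/mol; the gap is 2.6 kcal/mol, and the lower barrier is the allyl member's.

The barriers at ωB97M-V/def2-TZVP are 22.3 kcal/mol for the methyl member and 19.8 kcal/mol for the allyl member, a gap of 2.5 kcal/mol with the allyl member as the lower.

From M06-2X/def2-TZVP to ωB97M-V/def2-TZVP the methyl member's barrier moves by -2.4 kcal/mol and the allyl member's by -2.3 kcal/mol; the gap between the two, counted as the allyl member's barrier less the methyl member's, changes from -2.6 kcal/mol to -2.5 kcal/mol, by 0.1 kcal/mol.

Over 420 counted pairs, made of 327 reactions of this class, the same change of level moves a barrier by 2.6 kcal/mol in the median and a pair's gap by 0.1 kcal/mol, sizes without sign; eight of ten gaps move by 0.3 kcal/mol or less; of the 229 pairs whose gap is called at M06-2X/def2-TZVP, the order is kept at ωB97M-V/def2-TZVP by 217, turned round by none and too close to call for 12; this pair is among those counted.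

Where a further pair of the class comes in, the estimate of the gap at ωB97M-V/def2-TZVP is the gap at M06-2X/def2-TZVP, to within 0.3 kcal/mol in eight cases of ten; against a gap's 0.1 kcal/mol, a barrier's own median move is 2.6 kcal/mol: twice as much or more; what is counted is how the change of level carries through a pair, not the error of either level.

Here the gap moves by 0.1 kcal/mol and so lies within the 0.3 kcal/mol that eight of ten keep; the allyl member has the lower barrier at M06-2X/def2-TZVP and at ωB97M-V/def2-TZVP alike: the order holds.

How often such an estimate holds was counted on some computed cases of the class; for further cases it may hold less often.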